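What happens to the barrier of this cycloaddition when the methyl group on the diazo carbon is replaced by a phenylsulfonyl group?

Good question, and the drawings come first. With the phenylsulfonyl group the reaction is `O=S(=O)(c1ccccc1)[CH:4]=[N+:3]=[N-:6].CO[C:1]#[CH:5]>>CO[C:1]1=[CH:5][N:6]=[N:3][C@H:4]1S(=O)(=O)c1ccccc1`, and with the methyl group it is `C[CH:4]=[N+:3]=[N-:6].CO[C:1]#[CH:5]>>CO[C:1]1=[CH:5][N:6]=[N:3][C@@H:4]1C`. The partner in both is `[CH:5]#[C:1]OC`, whose C1 carries the methoxy group and whose C5 carries a hydrogen. The varied group sits on C4, the diazo carbon, and C4 is itself a reacting atom: C4-C1 forms. At the other end of the diazo unit, N6 carries no group, and N6-C5 forms in the same step. Two new bonds close a ring of five atoms, C1, C5, N6, N3 and C4, while C4-N3 drops to a single bond and C1-C5 drops from a triple to a double bond. The change therefore stands directly on an atom that gains a bond.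

From the structures the forecaster reasoned that the methoxy oxygen would push electron density into the triple bond. The forecaster argued that the diazo partner should benefit from being electron-poor. A methyl group would do the opposite, and its barrier should be relatively high. The forecaster expected the phenylsulfonyl group to lower the dipole's empty orbitals and to stabilize negative charge building on C4. The forecaster judged that the group's size at C4 would impose a moderate penalty. The forecaster concluded that the electronic push would outweigh this penalty and that the phenylsulfonyl member would have the lower barrier, and it guessed a size for the gap.

The level is ωB97M-V/def2-TZVP//B3LYP-D3(BJ)/def2-SVP in the gas phase, the energies are given in electronic energy and a barrier is counted from the separated molecules, unless something else is named. The blind forecast that the phenylsulfonyl member would have the lower barrier does not hold: the barrier in electronic energy above the separated molecules at ωB97M-V/def2-TZVP//B3LYP-D3(BJ)/def2-SVP in the gas phase for the methyl member, 12.1 kcal/mol, is lower than that for the phenylsulfonyl member, 16.4 kcal/mol. On the size of the separation, the blind forecast of 4.0 kcal/mol for the gap by which the phenylsulfonyl member would lie below the other, both barriers taken in electronic energy above the separated molecules at ωB97M-V/def2-TZVP//B3LYP-D3(BJ)/def2-SVP in the gas phase, came out 8.3 kcal/mol too large. Written as a single difference, the barrier in electronic energy above the separated molecules at ωB97M-V/def2-TZVP//B3LYP-D3(BJ)/def2-SVP in the gas phase of the phenylsulfonyl member lies 4.3 kcal/mol above that of the methyl member.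

Now look at each member's transition state. In each, the reacting atoms form a ring of five atoms. The group stands on C4. The bond to ask about is C4-C1, and then N6-C5. How far has each come at the saddle point? The bond orders are of Wiberg's kind, in the IAO basis, at B3LYP-D3(BJ)/def2-SVP. The two members are about the same in the mean share of their change in bond order that the two forming bonds have made, the share of its change in bond order that C4-C1 has made, the share of its change in bond order that N6-C5 has made and the synchronicity, all at the transition state.

Where on the path do the two saddle points stand? The transition state is early in both members.

Next comes the end of the step, with the ring complete in both products. The reaction energy in electronic energy between the separate, relaxed molecules of the two sides at ωB97M-V/def2-TZVP//B3LYP-D3(BJ)/def2-SVP in the gas phase for the phenylsulfonyl member, -63.9 kcal/mol, is higher than that for the methyl member, -68.5 kcal/mol.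

And at the level that gave the geometries? The barrier in electronic energy above the separated molecules at B3LYP-D3(BJ)/def2-SVP in the gas phase for the phenylsulfonyl member, 11.0 kcal/mol, is higher than that for the methyl member, 9.3 kcal/mol.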